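`O=[N+]([O-])[C:4]1=[CH:7][C@H:3]2O[C@@H:6]1[CH:8]=[CH:1]2`

A nitro group sits on C4, and a single hydrogen sits on C7, the carbon joined to C4 by a double bond, in the reaction `O=[N+]([O-])[C:4]1=[CH:7][C@H:3]2O[C@@H:6]1[CH:8]=[CH:1]2>>O=[N+]([O-])[C:4]#[CH:7].o1[cH:3][cH:1][cH:8][cH:6]1`. As drawn, from left to right, this step is a retro-Diels-Alder loss of an alkyne from a 7-oxanorbornadiene to a furan. The reactant is a bicycle with two bridgehead carbons, C3 and C6, and each of them bears one hydrogen. Three bridges link these bridgeheads: a single oxygen atom, the two-carbon unit C7 and C4, and the two-carbon unit C1 and C8. The carbon bridges and the bridgeheads make up a six-membered ring, and the oxygen bridge divides it into two five-membered rings. C7 is bonded to C3, and C4 is bonded to C6. The nitro group therefore stands next to bridgehead C6, whereas the neighbour of bridgehead C3 on that bridge carries only hydrogen. The second double bond, C1-C8, has one hydrogen on each carbon and no other group. In the nitro group, nitrogen carries a formal positive charge and one oxygen a formal negative charge. Two bonds break, C3-C7 and C6-C4, and no new bond between atoms forms. C3-C1 rises to a double bond, C8-C6 rises to a double bond, and C1-C8 drops to a single bond. The oxygen keeps its bonds to C3 and C6, and the five-membered ring `c1ccoc1` now stands alone. C4-C7 rises to a triple bond, with the nitro group on C4 and hydrogen on C7, in `C#C[N+](=O)[O-]`. On geometries from B3LYP-D3(BJ)/def2-SVP throughout: electronic energies in the gas phase, with barriers from the reactant at its lowest located minimum. At M06-2X/def2-TZVP this step's barrier is 43.1 kcal/mol, at ωB97M-V/def2-TZVP 46.9 kcal/mol: a move by +3.8 kcal/mol. The 153 steps of its class computed alike show +3.8 kcal/mol in the median for that change, eight of ten between +3.4 kcal/mol and +4.3 kcal/mol: this step lies inside that span. In eight of ten or more of these steps the class's median, added to the barrier at M06-2X/def2-TZVP, gave the barrier at ωB97M-V/def2-TZVP to within 0.5 kcal/mol: on a next step of the class computed alike allow for that much. For this step the sum is 46.9 kcal/mol and the barrier at ωB97M-V/def2-TZVP 46.9 kcal/mol: 0.0 kcal/mol apart, within the allowance.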